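The methyl member: `COC(=O)[C:8](CO)=[CH2:4].C[C:1](=[O:9])[O:2][OH:7]>>COC(=O)[C@:8]1(CO)[CH2:4][O:7]1.C[C:1]([OH:9])=[O:2]`. The trifluoromethyl member: `COC(=O)[C:8](CO)=[CH2:4].FC(F)(F)[C:1](=[O:9])[O:2][OH:7]>>COC(=O)[C@:8]1(CO)[CH2:4][O:7]1.FC(F)(F)[C:1]([OH:9])=[O:2]`. The two reactions shown share their class: either one, taken from left to right as drawn, is an epoxidation of an alkene by a peracid (the Prilezhaev reaction).

Both members share one alkene on the left-hand side, `[CH2:4]=[C:8](CO)C(=O)OC`, and one epoxide on the right-hand side, `COC(=O)[C@:8]1(CO)[CH2:4][O:7]1`, a three-membered ring that carries an ester group and a hydroxymethyl group on one ring carbon. In the alkene, the double bond joins the methylene carbon C4 to C8. Beside the alkene stands a peracid: `C[C:1](=[O:9])[O:2][OH:7]` in the methyl member and `[O:9]=[C:1]([O:2][OH:7])C(F)(F)F` in the trifluoromethyl member. In each, C1 is doubly bonded to O9 and singly bonded to O2, and O2 carries O7, which carries H7. Beside the epoxide stands a carboxylic acid: `CC(=O)O` in the methyl member and `O=C(O)C(F)(F)F` in the trifluoromethyl member.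

The bond changes are the same in both members. C4-O7 and C8-O7 form and close the ring. H7-O9 forms and gives the acid its hydroxyl group. O7-O2 and O7-H7 break. C4-C8 drops to a single bond, and so does C1-O9. O2-C1 rises to a double bond.

The one group that is changed is the group on C1: a methyl group in the methyl member, a trifluoromethyl group in the trifluoromethyl member. On the left-hand side it sits on C1, an atom whose bonds change, in the peracid, the molecule that also holds O7. On the right-hand side it sits on C1 of the acid, a separate molecule from the ring of C4, C8 and O7.

In the solvent model no structure is relaxed again: reactants and products stand as optimised in the gas phase; one definition serves both members: right-hand side less left-hand side, taken between the separate, relaxed molecules of the two sides; which member has the lower, that is the more negative, reaction energy is said only for differences above 1.0 kcal/mol; the reaction energies compared are electronic ones, from the single level B3LYP-D3(BJ)/def2-SVP. Taken in the gas phase, the reaction energy is -46.4 kcal/mol in the methyl member's case and -50.0 kcal/mol in the trifluoromethyl member's: the trifluoromethyl member is lower in reaction energy by 3.6 kcal/mol. In a conductor-like polarizable continuum model of acetonitrile the methyl member shows a reaction energy of -48.5 kcal/mol, the trifluoromethyl member one of -53.4 kcal/mol, so that the trifluoromethyl member lies 4.9 kcal/mol lower. Run the trifluoromethyl member's reaction forwards and the methyl member's backwards, on paper: the energy of that exchange is the trifluoromethyl member's reaction energy less the methyl member's. Putting the conductor-like model of acetonitrile in place of the gas phase shifts the methyl member's reaction energy by -2.1 kcal/mol and the trifluoromethyl member's by -3.4 kcal/mol; the difference between the two changes by 1.3 kcal/mol, from -3.6 kcal/mol to -4.9 kcal/mol. For 570 pairs from 412 reactions of the class, this change of medium shifts a reaction energy by 2.7 kcal/mol and the difference within a pair by 0.3 kcal/mol, median sizes; in eight pairs out of ten the difference changes by at most 0.8 kcal/mol; of 314 pairs with a lower member in the gas phase, that member is still the lower in the conductor-like model of acetonitrile in 288, the other one in none, and the call is too close in 26; this pair was itself counted. If a further pair from the class is to be judged, no correction is applied: the difference in the gas phase is taken over in the conductor-like model of acetonitrile, and eight times out of ten that misses by 0.8 kcal/mol or less; of the 314 ranked pairs the ranking survives in 288; single reaction energies are shifted at least twice as much, 2.7 kcal/mol against 0.3 kcal/mol in the median; the accuracy of the continuum model is not what these counts test. Held against that rule, this pair's difference changes by 1.3 kcal/mol, outside the rule's 0.8 kcal/mol; the trifluoromethyl member stays the lower member, in the gas phase and in the conductor-like model of acetonitrile.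

How often such an estimate holds was counted on some computed cases of the class; for further cases it may hold less often.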